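Take the reaction as drawn: `CCC(=O)[N-:2][N+:4](C)=[CH2:1].N#CC[CH:9]=[CH2:7]>>CCC(=O)[N:2]1[N:4](C)[CH2:1][CH2:7][C@H:9]1CC#N`. What sits on the reacting atoms? N2 carries the formal negative charge and a propanoyl group. Its neighbour N4 carries the formal positive charge and a methyl group, and a double bond ties N4 to C1, a methylene end. On the alkene, C9 bears the cyanomethyl group and C7 is a bare methylene end. As drawn, from left to right, this step is a 1,3-dipolar cycloaddition of an azomethine imine to an alkene. Two bonds form, C1-C7 and N2-C9. C1-N4 drops to a single bond, and C7-C9 drops to a single bond. The product holds a five-membered ring of N2, N4, C1, C7 and C9, with the cyanomethyl group on C9.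

The drawing carries no energy, so what has to be known? How high is the saddle point above the separated molecules? What is the reaction energy? And how much does each of these numbers depend on the level named beside it? A sceptic asks the last question before quoting either of the others.

The saddle point, of exo shape with the cyanomethyl group as reference, and the minima on both sides were optimised at B3LYP-D3(BJ)/def2-SVP. Every other level in this text is a single point on those structures. Energies are given in electronic energy at B3LYP-D3(BJ)/def2-SVP in the gas phase and a barrier is counted from the separated molecules, unless something else is named. The calculation starts from a 3.5 kcal/mol barrier at B3LYP-D3(BJ)/def2-SVP in the gas phase, in electronic energy, above the separated molecules. Beside it stands a -52.6 kcal/mol reaction energy at B3LYP-D3(BJ)/def2-SVP in the gas phase, in electronic energy, between the separate, relaxed molecules of the two sides.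

What happens when the basis set alone is exchanged? The structures now carry a 7.2 kcal/mol barrier at B3LYP-D3(BJ)/def2-TZVP//B3LYP-D3(BJ)/def2-SVP in the gas phase, in electronic energy, above the separated molecules. The two sides are separated by a -44.1 kcal/mol reaction energy at B3LYP-D3(BJ)/def2-TZVP//B3LYP-D3(BJ)/def2-SVP in the gas phase, in electronic energy, between the separate, relaxed molecules of the two sides. In terms of the shift, from B3LYP-D3(BJ)/def2-SVP to B3LYP-D3(BJ)/def2-TZVP//B3LYP-D3(BJ)/def2-SVP the barrier, counted from the separated molecules, rises by 3.7 kcal/mol; both barriers are in electronic energy in the gas phase.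

And with the older-named pairing, B3LYP/6-31G(d), what do the same structures yield? Here the step has a 13.6 kcal/mol barrier at B3LYP/6-31G(d)//B3LYP-D3(BJ)/def2-SVP in the gas phase, in electronic energy, above the separated molecules. The two sides come to a -43.5 kcal/mol reaction energy at B3LYP/6-31G(d)//B3LYP-D3(BJ)/def2-SVP in the gas phase, in electronic energy, between the separate, relaxed molecules of the two sides. Set against the starting value, from B3LYP-D3(BJ)/def2-SVP to B3LYP/6-31G(d)//B3LYP-D3(BJ)/def2-SVP the barrier, counted from the separated molecules, rises by 10.1 kcal/mol; both barriers are in electronic energy in the gas phase.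

Does a different functional need checking as well? Each one has to be asked on its own. The first candidate yields a 5.5 kcal/mol barrier at PBE0-D3(BJ)/def2-TZVP//B3LYP-D3(BJ)/def2-SVP in the gas phase, in electronic energy, above the separated molecules, along with a -54.7 kcal/mol reaction energy at PBE0-D3(BJ)/def2-TZVP//B3LYP-D3(BJ)/def2-SVP in the gas phase, in electronic energy, between the separate, relaxed molecules of the two sides. For this one, from B3LYP-D3(BJ)/def2-SVP to PBE0-D3(BJ)/def2-TZVP//B3LYP-D3(BJ)/def2-SVP the barrier, counted from the separated molecules, rises by 2.0 kcal/mol; both barriers are in electronic energy in the gas phase.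

The next candidate yields a 7.1 kcal/mol barrier at M06-2X/6-311+G(d,p)//B3LYP-D3(BJ)/def2-SVP in the gas phase, in electronic energy, above the separated molecules, along with a -54.1 kcal/mol reaction energy at M06-2X/6-311+G(d,p)//B3LYP-D3(BJ)/def2-SVP in the gas phase, in electronic energy, between the separate, relaxed molecules of the two sides. Its shift reads plainly as well: from B3LYP-D3(BJ)/def2-SVP to M06-2X/6-311+G(d,p)//B3LYP-D3(BJ)/def2-SVP the barrier, counted from the separated molecules, rises by 3.6 kcal/mol; both barriers are in electronic energy in the gas phase.

One level remains to be asked, and it returns to the basis set of the optimisation. The step there has a 6.1 kcal/mol barrier at ωB97X-D/def2-SVP//B3LYP-D3(BJ)/def2-SVP in the gas phase, in electronic energy, above the separated molecules, along with a -61.2 kcal/mol reaction energy at ωB97X-D/def2-SVP//B3LYP-D3(BJ)/def2-SVP in the gas phase, in electronic energy, between the separate, relaxed molecules of the two sides. For this last pairing, from B3LYP-D3(BJ)/def2-SVP to ωB97X-D/def2-SVP//B3LYP-D3(BJ)/def2-SVP the barrier, counted from the separated molecules, rises by 2.6 kcal/mol; both barriers are in electronic energy in the gas phase.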